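`c1coc(-c2cc[c:2]([N:3]=[N+:5]=[N-:7])[n:4]c2)n1>>c1coc(-c2cc[c:2]3[n:3][n:5][n:7][n:4]3c2)n1`

`Brc1cc[c:2]([N:3]=[N+:5]=[N-:7])[n:4]c1>>Brc1cc[c:2]2[n:3][n:5][n:7][n:4]2c1`

One class holds both reactions shown: taken from left to right as drawn, either one is an azide-tetrazole ring closure.

The oxazol-2-yl member and the bromo member share one working core: a six-membered pyridine ring with an azide chain, N3, N5 and N7 in a line, on C2, and the ring nitrogen N4 right beside C2. That is the left-hand side of each reaction, a neutral molecule with a plus charge drawn on N5 and a minus charge on N7. The right-hand side of each is a fused compound with two rings on the pyridine part: a five-membered tetrazole ring made of C2, N3, N5, N7 and N4 shares the C2-N4 edge with the six-membered ring, and no formal charges are drawn. The new bond on the right-hand side is N4-N7, which closes that ring. No bond drawn on the left-hand side is gone. One group changes: the oxazol-2-yl member carries an oxazole ring, and the bromo member carries a bromine atom. On both sides of each reaction, that group sits on the pyridine carbon straight across the ring from C2, with one ring carbon between it and N4. It stands further off, on neither atom whose bonds change and next to neither.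

Reactants and products keep the structures optimised at B3LYP-D3(BJ)/def2-SVP, at whichever level their energy is computed; only the level changes; the reaction energies stay electronic and in the gas phase; lower means further towards the negative; at 1.0 kcal/mol or less apart, two reaction energies are too close to call; both reaction energies are defined alike: the difference between the reactant and the product, each at its lowest located minimum, with the left-hand side subtracted.

At B3LYP-D3(BJ)/def2-SVP, 2.1 kcal/mol is computed as the reaction energy of the oxazol-2-yl member, 3.2 kcal/mol as that of the bromo member, so that the oxazol-2-yl member lies 1.1 kcal/mol lower.

At B3LYP-D3(BJ)/def2-TZVP the reaction energy of the oxazol-2-yl member is 2.2 kcal/mol and that of the bromo member 3.3 kcal/mol; the difference comes to 1.1 kcal/mol, and the lower value belongs to the oxazol-2-yl member.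

Subtracting the oxazol-2-yl member's reaction energy from the bromo member's gives the energy of a formal exchange: the bromo member's reaction forwards, the oxazol-2-yl member's backwards.

On going from B3LYP-D3(BJ)/def2-SVP to B3LYP-D3(BJ)/def2-TZVP the reaction energy of the oxazol-2-yl member shifts by +0.1 kcal/mol, the one of the bromo member by +0.1 kcal/mol: the difference stays at +1.1 kcal/mol, the same to the tenth.

For 447 counted pairs from 391 reactions of the class, one reaction energy shifts by 0.1 kcal/mol and a pair's difference by 0.1 kcal/mol (median sizes); in eight pairs out of ten the difference changes by 0.3 kcal/mol at most; a lower member is named at B3LYP-D3(BJ)/def2-SVP in 162 pairs; at B3LYP-D3(BJ)/def2-TZVP that member stays lower in 153, gives way in none, and the call is too close in 9; the pairs counted for the class include this pair.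

If a further pair from the class is to be judged, carry the difference at B3LYP-D3(BJ)/def2-SVP over unchanged; eight times out of ten the difference at B3LYP-D3(BJ)/def2-TZVP lies within 0.3 kcal/mol of that; the lower member stays the lower in 153 of 162 pairs that can be ranked; in this class one reaction energy alone shifts no more than a difference changes: 0.1 kcal/mol against 0.1 kcal/mol in the median; whether either level is right in itself, these counts do not say.

In this pair the difference is the same to the tenth at both settings, within the rule's 0.3 kcal/mol; the ranking is the same both times: the oxazol-2-yl member lies lower at B3LYP-D3(BJ)/def2-SVP and at B3LYP-D3(BJ)/def2-TZVP.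

How often such an estimate holds was counted on some computed cases of the class; for further cases it may hold less often.

On the same geometries the more reliable ωB97M-V/def2-TZVP gives reaction energies of -3.7 kcal/mol for the oxazol-2-yl member and -2.6 kcal/mol for the bromo member. In electronic energy each step is therefore downhill, not uphill.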